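`CC(C)[C:2]#[N+:1][O-:8].C[C:9]#[C:6]Br>>CC(C)[c:2]1[n:1][o:8][c:6](Br)[c:9]1C`

`CC(C)[C:2]#[N+:1][O-:8].CC[C:6]#[C:9]C>>CC[c:6]1[o:8][n:1][c:2](C(C)C)[c:9]1C`

As drawn, from left to right, either reaction is a 1,3-dipolar cycloaddition of a nitrile oxide to an alkyne.

One position separates the two structures: C6 of the alkyne carries a bromine atom in the bromo member and an ethyl group in the ethyl member. The partner in both reactions is the same nitrile oxide, in which C2 carries an isopropyl group and is triply bonded to N1; N1 bears a formal positive charge and is singly bonded to O8, which bears a formal negative charge. In both alkynes, C6 is triply bonded to C9, and C9 carries a methyl group. Two new bonds form in each reaction: C2-C9 joins the carbon end of the nitrile oxide to C9, and O8-C6 joins its oxygen end to C6. No bond breaks as drawn, and the C2-N1 and C9-C6 triple bonds end up as bonds of the new ring. The changed group stands directly on C6, an atom that takes on one of the new bonds. Each product is an isoxazole, a five-membered ring running through C2, N1, O8, C6 and C9, with the isopropyl group on C2, the methyl group on C9, and on C6 the bromine atom of the bromo member or the ethyl group of the ethyl member.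

No structure is optimised anew for either level: the geometries are those of B3LYP-D3(BJ)/def2-SVP; every barrier below is an electronic energy in the gas phase; either member's barrier starts from the separated molecules; no lower barrier is named where the two lie within 1.0 kcal/mol.

At B3LYP-D3(BJ)/def2-SVP one finds a barrier of 13.9 kcal/mol for the bromo member and of 12.6 kcal/mol for the ethyl member; between the two lies a gap of 1.3 kcal/mol, the ethyl member being the lower.

For the bromo member the barrier at B3LYP-D3(BJ)/def2-TZVP is 16.2 kcal/mol, for the ethyl member it is 15.3 kcal/mol, a gap of 0.9 kcal/mol: too close to call.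

The bromo member's barrier moves by +2.3 kcal/mol from B3LYP-D3(BJ)/def2-SVP to B3LYP-D3(BJ)/def2-TZVP, the ethyl member's by +2.7 kcal/mol; taken as the ethyl member's barrier less the bromo member's, the gap is -1.3 kcal/mol at B3LYP-D3(BJ)/def2-SVP and -0.9 kcal/mol at B3LYP-D3(BJ)/def2-TZVP, a move of 0.4 kcal/mol.

Among 182 counted pairs that 139 reactions of the class form, the sizes of the moves have these medians: 2.6 kcal/mol for a barrier, 0.3 kcal/mol for a gap; for eight of ten gaps the move is 0.8 kcal/mol or less; among the 99 pairs with a called gap at B3LYP-D3(BJ)/def2-SVP the order is the same at B3LYP-D3(BJ)/def2-TZVP for 88, the other way round for none and too close to call for 11; this pair is one of those counted.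

If a further pair of this class is in question, the estimate of the gap at B3LYP-D3(BJ)/def2-TZVP is the gap at B3LYP-D3(BJ)/def2-SVP, to within 0.8 kcal/mol in eight cases of ten; a single barrier is another matter: its median move, 2.6 kcal/mol, is at least twice the gap's, 0.3 kcal/mol; how true either level is lies outside these numbers.

The gap of this pair moves by 0.4 kcal/mol, which lies within the 0.8 kcal/mol that covers eight cases of ten; the order of the two is called at B3LYP-D3(BJ)/def2-SVP and too close to call at B3LYP-D3(BJ)/def2-TZVP.

How often such an estimate holds was counted on some computed cases of the class; for further cases it may hold less often.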